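One hydrogen on the methyl group of the alkyne is replaced by a methoxy group, and nothing else differs: `[CH:8]#[C:9]C` in the methyl member, `[CH:8]#[C:9]COC` in the methoxymethyl member, each meeting the partner `[S-:3][N+:4]#[C:5]c1ccc(Cl)cc1`. The group stands on C9, an atom that gains a bond in the reaction, and the new oxygen stands two bonds from that carbon. The other alkyne carbon, C8, bears a hydrogen. Both reactions join the alkyne to the C5-N4-S3 chain of the partner: C5-C9 forms at the substituted carbon and S3-C8 forms at the terminal carbon. The products, `Cc1csnc1-c1ccc(Cl)cc1` and `COCc1csnc1-c1ccc(Cl)cc1`, each contain a five-membered ring with sulfur bound to nitrogen.

Three questions are open. What does a methoxy group at that distance from a reacting carbon do to the barrier? Does the bond at the substituted carbon respond, the bond at the terminal carbon, or neither? Where does the step end in each member?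

The energies come first. Throughout this discussion, barriers are counted from the separated molecules; unless something else is named they are given in electronic energy, in the gas phase, at ωB97M-V/def2-TZVP//B3LYP-D3(BJ)/def2-SVP. For this pair, going from the methyl member to the methoxymethyl member lowers the barrier in electronic energy above the separated molecules at ωB97M-V/def2-TZVP//B3LYP-D3(BJ)/def2-SVP in the gas phase by 2.9 kcal/mol, from 13.3 kcal/mol to 10.4 kcal/mol.

The transition states come next, one bond at a time. Here the bond orders are of Wiberg's kind, in the IAO basis, at B3LYP-D3(BJ)/def2-SVP. The group sits on C9. The inquiry therefore opens with C5-C9, the bond made at the carbon bearing the group, and then sets S3-C8 against it. How far has each new bond come within a given member? With the unchanged methyl group, S3-C8 and C5-C9 are about equally far along at the transition state of the methyl member. With the methoxy group in place, S3-C8 and C5-C9 are about equally far along at the transition state of the methoxymethyl member. Setting the two structures side by side, the two members are about the same in the C5-C9 distance, the S3-C8 distance, the share of its change in bond order that C5-C9 has made and the share of its change in bond order that S3-C8 has made, all at the transition state. As for the position of the saddle point along the path, the transition state is early in both members.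

The remaining question concerns the end of the step, where the ring has closed in both members. Here the reaction energy in electronic energy between the separate, relaxed molecules of the two sides at ωB97M-V/def2-TZVP//B3LYP-D3(BJ)/def2-SVP in the gas phase for the methoxymethyl member, -88.3 kcal/mol, is lower than that for the methyl member, -84.4 kcal/mol.

One further reading of the two barriers remains, and the reader may set it beside the first: the barrier in electronic energy above the separated molecules at B3LYP-D3(BJ)/def2-SVP in the gas phase for the methoxymethyl member, 6.5 kcal/mol, is lower than that for the methyl member, 9.9 kcal/mol.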